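Look at this step with me, class: `N[C@H]1CCN(c2c(F)cc3c(=O)c(C(=O)O)cn(C4CC4)c3c2[S@@:3]([CH2:6][CH:5]=[CH2:1])=[O:8])C1>>[CH2:1]([CH:5]=[CH2:6])[O:8][S:3]c1c(c(cc2c1n(cc(C(=O)O)c2=O)C1CC1)F)N1CC[C@H](N)C1`.

The forecaster thought that the carbon-sulfur bond would be weak and allylic, and it reasoned that developing allyl delocalization would help that bond to break. What about the oxygen on sulfur? The forecaster argued that O8 would be a good internal nucleophile.

Now read the drawing for yourself. In the reactant, S3 carries O8, the fused ring system and the allyl chain, bonded through C6. In the product, S3 keeps O8 and the ring system, and O8 is bonded to C1. So C1-O8 forms, C6-S3 breaks and S3-O8 drops from a double to a single bond, while the double bond drawn at C1-C5 in the reactant is drawn at C5-C6 in the product. In kind, the step is a [2,3]-sigmatropic shift of an allyl sulfoxide.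

What else did the forecaster look at? The forecaster expected the carbonyl system of the ring to stabilize the polarized transition state slightly. It reasoned that moving the allyl group away from sulfur would lower the barrier slightly, and it judged that neither effect would change the basic character of the reaction. And the transition state? The forecaster pictured an allyl fragment bridging S3 and O8. It expected substantial stretching of C6-S3, and it expected C1-O8 to stay long compared with the product.

Now open the calculation. OrbMol v2 (a neural network potential) yielded both geometries and energies. For the energies, gas-phase electronic energy is meant, measured from the starting minimum, where nothing else is named.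

How high does the barrier lie? You are looking at a 21.4 kcal/mol barrier. The blind forecast of 21.0 kcal/mol for the barrier was 0.4 kcal/mol too low. A single initial conformer stands behind the barrier.

Next, the changing bonds. The bond orders are Wiberg's, by GFN2-xTB. The bonds that form and break carry C1-O8 with a bond order of 0.31 at the saddle point and C6-S3 with a bond order of 0.36. Beside them you read S3-O8 with a bond order of 1.62, C5-C6 with a bond order of 1.50 and C1-C5 with a bond order of 1.46.

What about the distances? For the forming bond, set C1-O8 measuring 1.44 Å at the path's product end beside C1-O8 of length 2.06 Å at the transition state. The forecast of 2.10 Å for C1-O8 ended up 0.04 Å too long.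

And the breaking bond? Here you compare C6-S3 measuring 1.84 Å at the path's start with C6-S3 of length 2.46 Å at the saddle. The forecast of 2.36 Å for C6-S3 came out 0.10 Å too short. The potential imitates ωB97M-V/def2-TZVPD. To match DFT on like steps, the energy of the saddle point was lowered by three tenths of a kcal/mol.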